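What happens to the atoms in this step, and what margin do I keep for a further step of its class?

Let us begin with the groups as drawn. In `CC[C:5]#[N+:9][CH2-:6]` an ethyl group sits on C5, which is triply bonded to the positively charged N9, and N9 carries C6, a methylene end with the negative charge. In `C/[CH:1]=[CH:3]/C=O`, an aldehyde drawn trans about its carbon-carbon double bond, a methyl group sits on C1 and the aldehyde group on C3, and each of these carbons also bears a hydrogen. The product side is `CC[C:5]1=[N:9][CH2:6][C@H:1](C)[C@H:3]1C=O`. The step drawn here, read from left to right, is a 1,3-dipolar cycloaddition of a nitrile ylide to an alkene.

Two bonds form. C5-C3 joins the carbon bearing the ethyl group to the carbon bearing the aldehyde group, and C6-C1 joins the methylene carbon to the carbon bearing the methyl group. C3-C1 drops to a single bond. The product is a neutral ring of five atoms, four carbons and one nitrogen. The carbon-nitrogen triple bond of the ylide is a carbon-nitrogen double bond in that ring, and both formal charges are gone. C1 and C3 are stereocentres in the product, each with bonds to four different groups.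

The comparison is of electronic energies in the gas phase; by reaction energy is meant the difference between the separate, relaxed molecules of the two sides; one set of geometries, optimised at B3LYP-D3(BJ)/def2-SVP, serves both levels. From B3LYP/def2-SVP to B3LYP-D3(BJ)/def2-SVP this step's reaction energy goes from -58.6 kcal/mol to -66.1 kcal/mol; the shift is -7.5 kcal/mol. In this class, with 262 steps counted, the median shift is -7.4 kcal/mol and eight of ten fall between -9.0 kcal/mol and -6.1 kcal/mol; this step is among those counted and lies inside that span. For a further step of this class, the reaction energy at B3LYP-D3(BJ)/def2-SVP is estimated as the one at B3LYP/def2-SVP less 7.4 kcal/mol, usually to within 1.6 kcal/mol, as far as that span reaches from the median; the margin tells how well the one level can stand in for the other in this class, not how accurate either is. This step by the rule: -58.6 kcal/mol less 7.4 kcal/mol comes to -66.0 kcal/mol; at B3LYP-D3(BJ)/def2-SVP the calculation gives -66.1 kcal/mol, a gap of 0.1 kcal/mol, inside the margin.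

How often such an estimate holds was counted on some computed cases of the class; for further cases it may hold less often.

B3LYP-D3(BJ)/def2-SVP puts this step's reaction energy too high: on the same geometries ωB97M-V/def2-TZVP gives -73.2 kcal/mol.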